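`CC(C)(O)C[CH:5]([C:3](N)=[O:2])[CH3:4]`

How does this amide split into an alkene and that odd carbon fragment, and how high is the climb on the way?

Let us start with what the drawing tells us before any energy comes in. C3 is the carbonyl carbon of an amide group: it carries the amino group and the doubly bonded O2, and it is joined to C5. C5 bears three carbon neighbours. One is C3, one is the methyl carbon C4, and the third is a methylene group that leads on to a carbon with a hydroxyl group and two methyl groups. H4 is one of the hydrogens on C4. That hydroxyl group carries no label and lies outside the reacting atoms. Here is the reaction as drawn: `CC(C)(O)C[CH:5]([C:3](N)=[O:2])[CH3:4]>>[NH2+]=[C-:3][OH:2].CC(C)(O)C[CH:5]=[CH2:4]`.

Now read the two sides against each other. On the right stand two molecules, the alkene `[CH2:4]=[CH:5]CC(C)(C)O` and the small fragment `[NH2+]=[C-:3][OH:2]`. The fragment holds C3 with its amino group and with O2, which now carries the former H4. It is drawn with a positive charge on nitrogen and a negative charge on C3. So O2-H4 forms. C5-C3 breaks, and C4-H4 breaks too. C3-O2 drops to a single bond, and C5-C4 rises to a double bond, as does the bond from C3 to nitrogen in the drawing. H4, C4, C5, C3 and O2 make up a ring of five atoms at the transition state.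

What would one expect from these structures alone? A forecaster who saw no numbers reasoned that this ring was small for a hydrogen transfer. It expected a costly step, since C3 would end as a divalent carbon. H4 should also have to travel a long way to reach O2. The amino and hydroxyl groups should ease that cost. The forecaster still judged that the barrier would top any ordinary pericyclic fragmentation. On the sequence, the forecaster reasoned that C3 had to gather an electron pair. C5-C3 should therefore stretch first, and C4-H4 should give way later. The transition state should resemble the products more than the reactant, with C5-C3 largely broken and H4 partway across. The whole event should pass through a single transition state in one continuous stage.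

Now to the calculation. Barriers are counted from the minimum at the reactant end of the path; unless something else is named they are given in electronic energy, in the gas phase, at B3LYP-D3(BJ)/def2-SVP. The charges are IAO charges and the bond orders are of Wiberg's kind, in the IAO basis.

Take up the path at a point close to the reactant end. Look there at the distance from H4 to O2, at H4 on C4, and at the length of C5-C3. 1% into the stretch of the path in which the bonds change, the electronic energy at B3LYP-D3(BJ)/def2-SVP in the gas phase stands at 27.9 kcal/mol above the minimum at the reactant end of the path; O2-H4 is 1.98 Å long (bond order 0.03), C5-C3 is 1.76 Å long (0.86), C4-H4 is 1.10 Å long (0.92).

Where does the transition state lie? The transition state lies at 58% of the stretch of the path in which the bonds change. On how the bonds stand there, the blind forecast that the transition state would be late holds: judged by how far the bond changes have come, the transition state is late.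

And how high is that saddle point? The summit of the path is a 77.2 kcal/mol barrier in electronic energy above the minimum at the reactant end of the path at B3LYP-D3(BJ)/def2-SVP in the gas phase. Next to it stands an 80.5 kcal/mol barrier in electronic energy above the minimum at the reactant end of the path at ωB97M-V/def2-TZVP//B3LYP-D3(BJ)/def2-SVP in the gas phase. Turning to the height of the climb, the blind forecast of 62.0 kcal/mol for the barrier in electronic energy above the minimum at the reactant end of the path at B3LYP-D3(BJ)/def2-SVP in the gas phase was 15.2 kcal/mol too low.

Do the bonds change together or one after the other? Follow the hydrogen across: along the path C4-H4 and O2-H4 change together. Then time the carbon-carbon bond beside the bond that H4 leaves: C5-C3 is half changed at 51% of the stretch of the path in which the bonds change, and C4-H4 is half changed at 53% of that stretch. The blind forecast that C5-C3 would change before C4-H4 along the path stays open: the calculation does not settle it.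

What of the profile as a whole? The forecast that the path would run in one stage holds: the path has a single stage.

Now go on past the summit to the closing point of the stretch. Look again at the same three bonds, the one that H4 has reached and the two that are breaking. 99% into the stretch of the path in which the bonds change, the electronic energy at B3LYP-D3(BJ)/def2-SVP in the gas phase stands at 71.2 kcal/mol above the minimum at the reactant end of the path; O2-H4 is 0.99 Å long (bond order 0.76), C5-C3 is 2.72 Å long (0.07), C4-H4 is 1.94 Å long (0.07). The point at 99% of that stretch is not the path's end: its energy stands 7.9 kcal/mol above the minimum at the product end of the path. The step has a 63.3 kcal/mol reaction energy in electronic energy between the minima at the two ends of the path at B3LYP-D3(BJ)/def2-SVP in the gas phase.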